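Which bonds have to be made and broken in `C[S:2]c1ccc(Cl)cc1.C[C:8](=[O:7])[O:6][OH:3]>>C[S@:2](c1ccc(Cl)cc1)=[O:3].C[C:8]([OH:7])=[O:6]`, what barrier does the calculation give for that step, and what does its class say of a next step? The step drawn here, read from left to right, is an oxidation of a sulfide or thiophene at sulfur by a peracid.

The bonds to be made are S2-O3 and H3-O7, and the bonds to be broken are O3-H3 and O3-O6. Two further bonds change their order: O6-C8 rises to a double bond and C8-O7 drops to a single bond.

The sulfide is `C[S:2]c1ccc(Cl)cc1`. Its sulfur, S2, carries two carbon substituents, a methyl group and a benzene ring, and no other atom is bonded to it. The ring is six-membered and bears a chlorine atom on the carbon para to S2. The peracid is `C[C:8](=[O:7])[O:6][OH:3]`, peracetic acid. Its chain runs from H3 through O3 and O6 to C8. O3 is bonded to H3 and O6 and to nothing else, and O6 is bonded to O3 and C8. C8 carries a methyl group and, as drawn, a double bond to O7, which bears no hydrogen in the peracid.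

The oxygen that passes to sulfur is the terminal peroxide oxygen, O3. H3 ends on O7, the carbonyl oxygen of the same molecule. The ring, its chlorine and both methyl groups take part in none of the bond changes.

New in the sulfoxide `C[S@@:2](=[O:3])c1ccc(Cl)cc1` is O3 on S2, drawn with a double bond, and S2 now bears three substituents with its configuration drawn as defined. New in acetic acid `C[C:8](=[O:6])[OH:7]` is the former H3 on O7, and C8 now bears O6 as its doubly bonded oxygen and O7 as its hydroxyl oxygen.

The geometries come from B3LYP-D3(BJ)/def2-SVP; the barriers, electronic energies in the gas phase, count from the separated molecules. -3.9 kcal/mol: by so much this step's barrier moves from B3LYP/def2-SVP, 9.8 kcal/mol, to B3LYP-D3(BJ)/def2-SVP, 5.9 kcal/mol. For that change the class's median is -3.8 kcal/mol over 68 steps computed alike; eight of ten lie between -5.6 kcal/mol and -3.2 kcal/mol; this step lies inside that span. For a next step of this class computed alike: add the class's median to the barrier at B3LYP/def2-SVP and allow for 1.8 kcal/mol: in eight of ten or more of these steps the sum lay that near the barrier at B3LYP-D3(BJ)/def2-SVP. For this step too the sum came within the allowance: 6.0 kcal/mol, 0.1 kcal/mol from its barrier at B3LYP-D3(BJ)/def2-SVP; without the median added the miss is 3.9 kcal/mol; this step is one of the 68 steps counted.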